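The bonds at stake are named by the reaction as drawn, `C[C:1]#[CH:2].CCC[S:8][OH:5]>>CCC[S@:8]([C:1](C)=[CH2:2])=[O:5]`: C2-H5 forms, C1-S8 forms, and O5-H5 breaks. H5 starts on O5 of the sulfenic acid `CCC[S:8][OH:5]` and ends on C2, the terminal carbon of the alkyne `[CH:2]#[C:1]C`. S8 becomes attached to C1, the carbon that bears the methyl group. C1 and C2 are joined by a triple bond on the left and by a double bond on the right, while O5-S8 goes from a single to a double bond. As drawn, from left to right, this step is a syn addition of a sulfenic acid to an alkyne over five centres, giving the vinyl sulfoxide.

One saddle point lies between the two sides, and its barrier can be quoted as several numbers. How high is it in bare electronic energy? Where does it stand in each further kind of energy, and from which zero is it counted?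

Unless the sentence names something else, read every energy as electronic energy at ωB97M-V/def2-TZVP on geometries from B3LYP-D3(BJ)/def2-SVP in the gas phase and every barrier as measured from the separated molecules. For this saddle point the calculation arrives at a barrier of 14.0 kcal/mol in electronic energy above the separated molecules at ωB97M-V/def2-TZVP//B3LYP-D3(BJ)/def2-SVP in the gas phase. With zero-point energy brought in, the next entry is a barrier of 12.5 kcal/mol in electronic energy with zero-point energy above the separated molecules at ωB97M-V/def2-TZVP//B3LYP-D3(BJ)/def2-SVP in the gas phase. Enthalpy comes next, with a barrier of 11.8 kcal/mol in enthalpy above the separated molecules at ωB97M-V/def2-TZVP//B3LYP-D3(BJ)/def2-SVP in the gas phase. The turn to free energy brings a barrier of 23.7 kcal/mol in free energy (harmonic, 1 atm) above the separated molecules at ωB97M-V/def2-TZVP//B3LYP-D3(BJ)/def2-SVP in the gas phase. The treatment of the low modes is the next point, with a barrier of 24.0 kcal/mol in free energy (low modes after Grimme, 1 atm) above the separated molecules at ωB97M-V/def2-TZVP//B3LYP-D3(BJ)/def2-SVP in the gas phase.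

The standard state of a free energy for a dissolved species is the fixed concentration to which that species is referred. On the molar reference the calculation places the saddle point at a barrier of 21.8 kcal/mol in free energy (harmonic, 1 M) above the separated molecules at ωB97M-V/def2-TZVP//B3LYP-D3(BJ)/def2-SVP in the gas phase. The low-mode treatment, on the same reference, yields a barrier of 22.1 kcal/mol in free energy (low modes after Grimme, 1 M) above the separated molecules at ωB97M-V/def2-TZVP//B3LYP-D3(BJ)/def2-SVP in the gas phase.

All of these figures share one zero, the two molecules apart from each other. Yet the two partners also form a complex at the reactant end of the path, and a count can begin there. Taken from that minimum, the electronic energy comes to a barrier of 19.9 kcal/mol in electronic energy above the complex of the two partners at ωB97M-V/def2-TZVP//B3LYP-D3(BJ)/def2-SVP in the gas phase. The molar free energy from the same minimum comes to a barrier of 20.2 kcal/mol in free energy (harmonic, 1 M) above the complex of the two partners at ωB97M-V/def2-TZVP//B3LYP-D3(BJ)/def2-SVP in the gas phase. How far apart do the two zeros lie? Counted from the complex of the two partners the barrier in electronic energy at B3LYP-D3(BJ)/def2-SVP in the gas phase is 8.1 kcal/mol higher than counted from the separated molecules. The depth of the complex is no sharp number here: in a double-zeta basis close partners borrow each other's basis functions, and that lowers both the complex and the transition state by a few kcal/mol against the separated molecules.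

Where does the step lead? It ends at the vinyl sulfoxide `[CH2:2]=[C:1](C)[S@:8](=[O:5])CCC`, in which S8 carries the propyl chain, O5 and the new carbon substituent C1. The step has a reaction energy of -23.8 kcal/mol in electronic energy between the minima at the two ends of the path at ωB97M-V/def2-TZVP//B3LYP-D3(BJ)/def2-SVP in the gas phase. The path shows a reaction energy of -16.9 kcal/mol in electronic energy between the minima at the two ends of the path at B3LYP-D3(BJ)/def2-SVP in the gas phase.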